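`[CH2:7]=[CH:8][CH:5]=[CH2:9].C[CH:4]=[S:1]`

A methyl group and a hydrogen sit on C4, the carbon of the carbon-sulfur double bond, and S1 carries no substituent. The reacting ends of the diene, C7 and C9, are methylene groups, bonded to the inner carbons C8 and C5 respectively. The reaction as drawn is `[CH2:7]=[CH:8][CH:5]=[CH2:9].C[CH:4]=[S:1]>>C[C@@H:4]1[CH2:7][CH:8]=[CH:5][CH2:9][S:1]1`. The step drawn here, read from left to right, is a hetero-Diels-Alder reaction of a diene with a thiocarbonyl compound. On the left stand two molecules, the diene `[CH2:7]=[CH:8][CH:5]=[CH2:9]` and the thiocarbonyl compound `C[CH:4]=[S:1]`. On the right stands one molecule, `C[C@@H:4]1[CH2:7][CH:8]=[CH:5][CH2:9][S:1]1`, a six-membered ring of five carbons and one sulfur. Two bonds form, C7-C4 and C9-S1. C4-S1 drops to a single bond, C7-C8 and C5-C9 each drop to a single bond, and C8-C5 rises to a double bond. In the product, C4 bears the methyl group, a hydrogen, C7 and S1, and it is drawn as a stereocentre of defined configuration. The energies are electronic, in the gas phase; the two levels differ in how the energy is computed, not in the structures: the geometries are those of B3LYP-D3(BJ)/def2-SVP; by reaction energy is meant the difference between the separate, relaxed molecules of the two sides. The reaction energy of this step is -42.4 kcal/mol at M06-2X/def2-TZVP, -43.3 kcal/mol at ωB97M-V/def2-TZVP, a shift of -0.9 kcal/mol. For this class (160 counted steps), shifts run from -4.3 kcal/mol to -1.4 kcal/mol in eight cases of ten, with a median of -2.8 kcal/mol; among those counted, this step lies over that span. As to a further step of the class, the estimate of the reaction energy at ωB97M-V/def2-TZVP is the value at M06-2X/def2-TZVP less 2.8 kcal/mol, usually to within 1.5 kcal/mol, that span's farthest reach from its median; such a margin covers the move from one level to the other and says nothing of the error left at the second; 1.5 kcal/mol of margin on a median of 2.8 kcal/mol is more than half: what carries to a further step is the direction of the shift more than its size. For this step the rule yields -42.4 kcal/mol less 2.8 kcal/mol, that is -45.2 kcal/mol; the calculation at ωB97M-V/def2-TZVP has -43.3 kcal/mol; the difference, 1.9 kcal/mol, is outside the margin; if the 2.8 kcal/mol is left out, the gap comes to 0.9 kcal/mol, which is less: this step fares better without the rule.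

How often such an estimate holds was counted on some computed cases of the class; for further cases it may hold less often.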